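The reactant end of the path, where no bond has started to change, holds two separate molecules. The step as drawn is `CCC(=O)[N-:6][N+:8](C)=[CH2:2].Br[C:5]#[CH:9]>>CCC(=O)[N:6]1[N:8](C)[CH2:2][CH:9]=[C:5]1Br`. The step drawn here, read from left to right, is a 1,3-dipolar cycloaddition of an azomethine imine to an alkyne.

One partner is `CCC(=O)[N-:6][N+:8](C)=[CH2:2]`. Read along its chain, an ethyl group sits on a carbonyl carbon, and the resulting propanoyl group is attached to N6. N6 carries the formal negative charge and bears no hydrogen. It is singly bonded to N8, which carries the formal positive charge and a methyl group. N8 is joined by a double bond to C2, a methylene end with two hydrogens. The atoms of this partner that take up new bonds are C2 and N6, with N8 standing between them.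

The other partner is `Br[C:5]#[CH:9]`, an alkyne of two carbons. C5 bears a bromine atom, C9 bears a hydrogen atom, and a triple bond joins the two. The alkyne carries no other group.

Two bonds form in this step. C2-C9 is a new bond between the methylene end and the hydrogen-bearing alkyne carbon. N6-C5 is a new bond between the acylated nitrogen and the bromine-bearing alkyne carbon. The drawing thus fixes the orientation of the partners: bromine ends up on the carbon attached to nitrogen, and the hydrogen-bearing carbon ends up attached to the methylene carbon. No bond breaks. The double bond C2-N8 drops to a single bond. C9-C5, a triple bond on the left of the drawing, stands as a double bond on the right. The nitrogen-nitrogen bond, the carbon-bromine bond and the carbonyl group stand as drawn at both ends.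

The product is `CCC(=O)[N:6]1[N:8](C)[CH2:2][CH:9]=[C:5]1Br`. It holds a five-membered ring with two adjacent nitrogen atoms and three carbon atoms. Going round from N6, the ring runs through N8, C2, C9 and C5 and back to N6. N6 carries the propanoyl group and N8 the methyl group. C2 is a ring methylene with its two hydrogens, C9 has its hydrogen, and C5 has its bromine. Neither N6 nor N8 carries a formal charge in the product.

Energies are electronic, at B3LYP-D3(BJ)/def2-SVP in the gas phase, counted from the complex of the two partners; how far a bond has come means the share made of its change in Wiberg bond order between the path's two ends. The step has a barrier of 12.6 kcal/mol and a reaction energy of -56.6 kcal/mol. At the saddle point C2-C9 measures 2.21 Å (bond order 0.31) and N6-C5 measures 2.49 Å (bond order 0.18). There the two forming bonds have come 24% of their way on the mean; in its class, 57 steps computed alike, the median is 24% and eight of ten lie between 23% and 26%: this step lies at that median. Cut in two at their median reaction energy, -58.7 kcal/mol, these steps stand so: the more downhill half has its saddle points at a median of 24%, the other half at 25%: within a point of each other: in this class the two halves do not part; this step is of the less downhill half. The 87 classes computed alike, cut in three by their median reaction energies: in the most downhill third (-107.9 kcal/mol to -31.5 kcal/mol) the classes' saddle points lie at a median of 27%, in the middle third at 39%, in the third at the uphill end (-9.5 kcal/mol to +39.7 kcal/mol) at 51%; this step's class, at -58.7 kcal/mol, is of the first third; for related steps textbooks know this direction, the more downhill the earlier the saddle point, as the Hammond postulate. On a next step of this step's class allow for 2 points to either side of the class's median: eight of ten or more of its steps lie within that.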